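How high is the barrier of this step, and which of the numbers I keep seeing for it should I quote?

Start with what is drawn: `[CH:7]#[N+:5][NH-:2].COC(=O)[CH:8]=[C:4](C)C>>COC(=O)[C@@H:8]1[NH:2][N:5]=[CH:7][C:4]1(C)C`. On the left, C7 carries one hydrogen and a triple bond to N5, N5 carries the positive charge, and N2 carries one hydrogen and the negative charge. In the alkene, C8 carries the ester group and one hydrogen, while C4 carries two methyl groups. Two bonds form, C7-C4 and N2-C8, and these close a five-membered ring; C4-C8 drops to a single bond, and N5-C7 drops from a triple to a double bond. The step drawn here, read from left to right, is a 1,3-dipolar cycloaddition of a nitrile imine to an alkene.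

From the structures, the forecaster reasoned, probably mistakenly, that the two methyl groups would weaken the polarisation that the ester group gives the alkene; as donors on C4, they in fact push electrons the same way that the ester pulls. It reasoned that they would also stand where C7 must approach, and that this should raise the barrier. The forecaster thought the step would be strongly downhill, since a charge-separated dipole of high energy and an alkene pi bond would be traded for two new bonds. The forecaster expected the new quaternary centre at C4 to temper that release somewhat.

For the height itself we need a convention: barriers are counted from the separated molecules; unless something else is named they are given in electronic energy, in the gas phase, at ωB97M-V/def2-TZVP//B3LYP-D3(BJ)/def2-SVP. On that footing the calculation gives an 8.5 kcal/mol barrier in electronic energy above the separated molecules at ωB97M-V/def2-TZVP//B3LYP-D3(BJ)/def2-SVP in the gas phase. The blind forecast of 14.0 kcal/mol for the barrier in electronic energy above the separated molecules at ωB97M-V/def2-TZVP//B3LYP-D3(BJ)/def2-SVP in the gas phase came out 5.5 kcal/mol too high.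

Now keep the saddle point and change the kind of energy. With zero-point energy, the step has a 9.9 kcal/mol barrier in electronic energy with zero-point energy above the separated molecules at ωB97M-V/def2-TZVP//B3LYP-D3(BJ)/def2-SVP in the gas phase. The enthalpy of activation is the heat content of the saddle point minus that of the starting molecules: electronic energy plus zero-point and thermal energy plus the pressure-volume term. Next comes a 9.2 kcal/mol barrier in enthalpy above the separated molecules at ωB97M-V/def2-TZVP//B3LYP-D3(BJ)/def2-SVP in the gas phase. After that stands a 22.0 kcal/mol barrier in free energy (harmonic, 1 atm) above the separated molecules at ωB97M-V/def2-TZVP//B3LYP-D3(BJ)/def2-SVP in the gas phase. The treatment of the low modes gives a 22.3 kcal/mol barrier in free energy (low modes after Grimme, 1 atm) above the separated molecules at ωB97M-V/def2-TZVP//B3LYP-D3(BJ)/def2-SVP in the gas phase. Changing the standard state brings a 20.2 kcal/mol barrier in free energy (harmonic, 1 M) above the separated molecules at ωB97M-V/def2-TZVP//B3LYP-D3(BJ)/def2-SVP in the gas phase. Both changes at once give a 20.4 kcal/mol barrier in free energy (low modes after Grimme, 1 M) above the separated molecules at ωB97M-V/def2-TZVP//B3LYP-D3(BJ)/def2-SVP in the gas phase.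

Moving the zero of the count, the calculation has a 14.4 kcal/mol barrier in electronic energy above the complex of the two partners at ωB97M-V/def2-TZVP//B3LYP-D3(BJ)/def2-SVP in the gas phase. The same zero also carries a 16.2 kcal/mol barrier in free energy (low modes after Grimme, 1 M) above the complex of the two partners at ωB97M-V/def2-TZVP//B3LYP-D3(BJ)/def2-SVP in the gas phase. Counted from the complex of the two partners the barrier in electronic energy at B3LYP-D3(BJ)/def2-SVP in the gas phase is 8.6 kcal/mol higher than counted from the separated molecules. One caution: in a basis of this size each partner borrows the other's basis functions once the two are close, which lowers the complex and the transition state by a few kcal/mol against the separated molecules (basis-set superposition).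

That leaves where the step leads. The path has a reaction energy in electronic energy between the minima at the two ends of the path at ωB97M-V/def2-TZVP//B3LYP-D3(BJ)/def2-SVP in the gas phase that comes to -58.0 kcal/mol. The two sides have a reaction energy in electronic energy between the separate, relaxed molecules of the two sides at ωB97M-V/def2-TZVP//B3LYP-D3(BJ)/def2-SVP in the gas phase that comes to -64.0 kcal/mol. The blind forecast of -47.0 kcal/mol for the reaction energy in electronic energy between the separate, relaxed molecules of the two sides at ωB97M-V/def2-TZVP//B3LYP-D3(BJ)/def2-SVP in the gas phase came out 17.0 kcal/mol too high.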